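Begin at the reactant end of the path and accept only what the drawing shows. The step as drawn is `C1CC1[N+:6](=[CH2:1])[O-:3].COC(=O)C[C:8]#[CH:9]>>COC(=O)C[C:8]1=[CH:9][CH2:1][N:6](C2CC2)[O:3]1`.

The step drawn here, read from left to right, is a 1,3-dipolar cycloaddition of a nitrone to an alkyne.

On the left stands the nitrone. C1 is a methylene end, joined by a double bond to N6. N6 carries a formal plus charge, a cyclopropyl ring and O3, and O3 carries a formal minus charge. On the right stands the alkyne. C9 is the terminal carbon with its hydrogen, C8 is the inner carbon of the triple bond, and a methylene group links C8 to the methyl ester group. The drawing shows no change in the cyclopropyl ring or in the ester group.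

Now compare the two sides. Two bonds form: C1-C9 and O3-C8. A ring of five atoms closes, made of C1, N6, O3, C8 and C9. C1-N6 drops to a single bond. C8 and C9 share a double bond in the drawn ring, and N6 and O3 carry no formal charge there. So the oxygen end of the nitrone meets the carbon that bears the side chain, and the methylene end meets the terminal carbon.

All of that is drawing, and a drawing holds no energy. For numbers, the calculation has to speak. Unless something else is named, an energy here is an electronic energy at B3LYP-D3(BJ)/def2-SVP in the gas phase and a barrier is counted from the complex of the two partners. The charges are IAO charges and the bond orders are of Wiberg's kind, in the IAO basis.

Where does the transition state lie? The transition state comes at 39% of the stretch of the path in which the bonds change.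

And the pairs C1 with C9 and O3 with C8 at that point: how far apart do they stand, and how strongly are they bonded? 39% of the way along the stretch of the path in which the bonds change, the electronic energy at B3LYP-D3(BJ)/def2-SVP in the gas phase lies 15.5 kcal/mol above the complex of the two partners; C1-C9 measures 2.12 Å (bond order 0.38), O3-C8 measures 2.17 Å (0.28).

How tall is that barrier, for a sceptic who asks for a second method? The climb comes out as a 15.5 kcal/mol barrier above the complex of the two partners, in electronic energy at B3LYP-D3(BJ)/def2-SVP in the gas phase, and beside it stands a 19.1 kcal/mol barrier above the complex of the two partners, in electronic energy at ωB97M-V/def2-TZVP//B3LYP-D3(BJ)/def2-SVP in the gas phase.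

Is the transition state early, judged by the change in bond order? The two forming bonds have made 32% of their change in bond order at the transition state, on average: by that measure (under 40% early, over 60% late) it is early; where it lies on the way, in per cent of the stretch, is another measure.

The path has a single stage.

And further on, what do C1 with C9 and O3 with C8 show? 96% of the way along the stretch of the path in which the bonds change, the electronic energy at B3LYP-D3(BJ)/def2-SVP in the gas phase lies 31.2 kcal/mol below the complex of the two partners; C1-C9 measures 1.55 Å (bond order 0.98), O3-C8 measures 1.49 Å (0.94).

At 96% of that stretch the path is not yet at its end: the energy there lies 9.9 kcal/mol above the minimum at the product end of the path.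

For the step as a whole, the calculation gives a -41.1 kcal/mol reaction energy between the minima at the two ends of the path, in electronic energy at B3LYP-D3(BJ)/def2-SVP in the gas phase.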